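`Fc1cc(F)cc([C@H:9]([CH2:4][CH:3]=[CH2:7])[CH:8]=[CH2:2])c1>>Fc1cc(F)cc(/[CH:9]=[CH:8]/[CH2:2][CH2:7][CH:3]=[CH2:4])c1`

`c1ccc(O[C@H:9]([CH2:4][CH:3]=[CH2:7])[CH:8]=[CH2:2])cc1>>c1ccc(O/[CH:9]=[CH:8]/[CH2:2][CH2:7][CH:3]=[CH2:4])cc1`

Taken from left to right as drawn, the one reaction is a Cope rearrangement and so is the other.

One thing separates the two drawings: the group on C9, a 3,5-difluorophenyl ring in the 3,5-difluorophenyl member and a phenoxy group in the phenoxy member. On the left-hand side of each reaction stands one open-chain molecule with C9 as its branch point. C9 holds a hydrogen, the group and two arms: C8, double-bonded to the end carbon C2, and C4, a methylene joined to C3, which is double-bonded to the end carbon C7. On the right-hand side stands one unbranched open chain, with the group at one end and C4 at the other. In both members the C7-C2 bond forms and the C4-C9 bond breaks. C3-C4 rises to a double bond, and so does C9-C8. C7-C3 drops to a single bond, and so does C8-C2. The group sits on C9 on both sides, directly on an atom whose bonds change. On the right-hand side, C9 is one end of the C9-C8 double bond. In the 3,5-difluorophenyl member a ring carbon is bonded straight to C9; in the phenoxy member an oxygen is bonded to C9, and the benzene ring stands on that oxygen.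

Structures are not part of the comparison: reactants and products are the gas-phase ones in both media; the level B3LYP-D3(BJ)/def2-SVP and electronic energy are common to the four reaction energies; both reaction energies are defined alike: the difference between the reactant and the product, each at its lowest located minimum, with the left-hand side subtracted; a difference of 1.0 kcal/mol or less is too close to call; above that, the lower reaction energy is the more negative or less positive one.

The reaction energies in the gas phase are -5.8 kcal/mol (the 3,5-difluorophenyl member) and -2.4 kcal/mol (the phenoxy member): the 3,5-difluorophenyl member is lower in reaction energy by 3.4 kcal/mol.

In a conductor-like polarizable continuum model of toluene, -5.7 kcal/mol is computed as the reaction energy of the 3,5-difluorophenyl member, -2.2 kcal/mol as that of the phenoxy member: a difference of 3.5 kcal/mol, and the 3,5-difluorophenyl member lies lower.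

The difference, the phenoxy member's reaction energy less the 3,5-difluorophenyl member's, is itself a reaction energy: that of a formal exchange, the phenoxy member's reaction run forwards and the 3,5-difluorophenyl member's run backwards.

As the medium changes, the 3,5-difluorophenyl member's reaction energy shifts by +0.1 kcal/mol, the phenoxy member's by +0.2 kcal/mol; the difference reads +3.4 kcal/mol in the gas phase and +3.5 kcal/mol in the conductor-like model of toluene and so changes by 0.1 kcal/mol.

From 172 reactions of this class 218 pairs were formed and counted: signs aside, the median is 0.1 kcal/mol for a reaction energy's shift and 0.2 kcal/mol for a difference's change, and 0.4 kcal/mol bounds the change in eight pairs out of ten; ranking is possible in the gas phase for 157 pairs: in the conductor-like model of toluene the ranking comes out the same in 153, opposite in none, too close to call in 4; this pair is part of that count.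

If a further pair from the class is to be judged, the difference in the gas phase is kept as the estimate in the conductor-like model of toluene, with 0.4 kcal/mol either way covering eight cases out of ten; of the 157 ranked pairs the ranking survives in 153; here the difference is no steadier than a single reaction energy, whose median shift is 0.1 kcal/mol against 0.2 kcal/mol; the accuracy of the continuum model is not what these counts test.

The rule, applied to this pair, misses by 0.1 kcal/mol, within the 0.4 kcal/mol allowed; the 3,5-difluorophenyl member stays the lower member, in the gas phase and in the conductor-like model of toluene.

How often such an estimate holds was counted on some computed cases of the class; for further cases it may hold less often.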